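I look at the drawing first: `C[C:2](=[CH2:6])[C:9](F)=[CH2:3].C/[N:5]=[CH:1]/c1ccoc1>>C[C:2]1=[C:9](F)[CH2:3][N:5](C)[C@@H:1](c2ccoc2)[CH2:6]1`. C2 carries a methyl group and C9 carries a fluorine. C6 and C3 are bare methylene ends, one beside each of those carbons. N5 carries a methyl group. C1 carries a furan ring and one hydrogen. Two bonds form, C6-C1 and C3-N5. C2-C9 rises to a double bond. C1-N5 drops to a single bond. C6-C2 and C9-C3 each drop to a single bond. The product ring has six atoms. I commit to that map of bonds.

The step drawn here, read from left to right, is a hetero-Diels-Alder reaction of a diene with a heterodienophile.

What height did the structures suggest? The forecaster judged the imine an unactivated partner. It reasoned that neither the methyl group nor the furan ring would withdraw electrons strongly. It expected the diene to be weakly polarized. It thought that reaching the required conformation would cost the diene a little. From all this the forecaster concluded that the barrier should lie somewhat above that of a plain hydrocarbon cycloaddition.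

And the energy of the whole step? The forecaster reasoned that two pi bonds would be traded for two sigma bonds. It expected the gain to be somewhat smaller than in an all-carbon case, because a carbon-nitrogen pi bond would be a little stronger relative to its sigma counterpart. It expected the reaction to be strongly downhill all the same.

Now I need numbers, and I fix the convention. What follows is electronic energy at ωB97M-V/def2-TZVP on geometries from B3LYP-D3(BJ)/def2-SVP in the gas phase, with each barrier counted from the separated molecules, wherever nothing else is named. The transition state computed for this step is the endo one.

The calculation gives a 27.8 kcal/mol barrier in electronic energy above the separated molecules at ωB97M-V/def2-TZVP//B3LYP-D3(BJ)/def2-SVP in the gas phase. The blind forecast of 27.0 kcal/mol for the barrier in electronic energy above the separated molecules at ωB97M-V/def2-TZVP//B3LYP-D3(BJ)/def2-SVP in the gas phase lies 0.8 kcal/mol under the calculated value and counts as a hit.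

I go through the kinds of energy one at a time. Zero-point energy brings me to a 29.0 kcal/mol barrier in electronic energy with zero-point energy above the separated molecules at ωB97M-V/def2-TZVP//B3LYP-D3(BJ)/def2-SVP in the gas phase. Enthalpy brings me to a 28.4 kcal/mol barrier in enthalpy above the separated molecules at ωB97M-V/def2-TZVP//B3LYP-D3(BJ)/def2-SVP in the gas phase. I turn to free energy and write down a 42.4 kcal/mol barrier in free energy (harmonic, 1 atm) above the separated molecules at ωB97M-V/def2-TZVP//B3LYP-D3(BJ)/def2-SVP in the gas phase. Treating the low modes after Grimme gives a 43.0 kcal/mol barrier in free energy (low modes after Grimme, 1 atm) above the separated molecules at ωB97M-V/def2-TZVP//B3LYP-D3(BJ)/def2-SVP in the gas phase.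

One convention remains. A standard state is the reference concentration at which each dissolved species is counted in a free energy. Changing it leaves me with a 41.1 kcal/mol barrier in free energy (low modes after Grimme, 1 M) above the separated molecules at ωB97M-V/def2-TZVP//B3LYP-D3(BJ)/def2-SVP in the gas phase.

Now the zero of the count. So far I have started from the separated molecules. The two partners can also start from a complex. From there I read a 29.1 kcal/mol barrier in electronic energy above the complex of the two partners at ωB97M-V/def2-TZVP//B3LYP-D3(BJ)/def2-SVP in the gas phase. The free energy from that complex comes to a 31.8 kcal/mol barrier in free energy (low modes after Grimme, 1 M) above the complex of the two partners at ωB97M-V/def2-TZVP//B3LYP-D3(BJ)/def2-SVP in the gas phase. Counted from the complex of the two partners the barrier in electronic energy at B3LYP-D3(BJ)/def2-SVP in the gas phase is 3.2 kcal/mol higher than counted from the separated molecules. Keep basis-set superposition in mind: with a double-zeta basis, partners that sit close use each other's basis functions, so the complex and the saddle point both come out a few kcal/mol too low relative to the separated molecules.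

Where does the step lead? The step has a reaction energy that comes to -31.9 kcal/mol in electronic energy between the separate, relaxed molecules of the two sides at ωB97M-V/def2-TZVP//B3LYP-D3(BJ)/def2-SVP in the gas phase. The blind forecast of -33.0 kcal/mol for the reaction energy in electronic energy between the separate, relaxed molecules of the two sides at ωB97M-V/def2-TZVP//B3LYP-D3(BJ)/def2-SVP in the gas phase lies 1.1 kcal/mol under the calculated value and counts as a hit. The path has a reaction energy that comes to -24.4 kcal/mol in electronic energy between the minima at the two ends of the path at ωB97M-V/def2-TZVP//B3LYP-D3(BJ)/def2-SVP in the gas phase. I also find a reaction energy that comes to -22.4 kcal/mol in electronic energy between the minima at the two ends of the path at B3LYP-D3(BJ)/def2-SVP in the gas phase.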